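Study notes on a matched pair. The reaction as drawn for the methoxy member is `CC[C:7]#[N+:6][O-:5].CO[C:4]#[CH:3]>>CC[c:7]1[n:6][o:5][c:4](OC)[cH:3]1`. The other member keeps the dipole `CC[C:7]#[N+:6][O-:5]` and swaps the alkyne for `[CH:3]#[C:4]C(F)(F)F`. The one change is the group on C4: methoxy in one member, trifluoromethyl in the other. So the varied group sits directly on an atom that gains a bond. C3 carries only a hydrogen, and C7 carries the ethyl group in both members. Two bonds form: C7-C3 and O5-C4. The product is a ring of five atoms, running C3, C4, O5, N6, C7, with the varied group still on C4.

The forecaster reasoned that the methoxy group would push electron density onto C3 and that C3 would then donate into C7. The forecaster argued that a trifluoromethyl group would lower the empty orbital of the alkyne and make C4 a strong acceptor for O5, probably mistaking the alkyne's electrophilic end, which with this group is usually the far carbon, C3. From its premise about C4, the forecaster judged that this pairing would be the better-matched frontier interaction. The forecaster assumed that bending the methoxy alkyne would cost some energy and that the trifluoromethyl group should not add to that kind of cost. The forecaster expected the trifluoromethyl member to have the lower barrier, and it guessed a definite gap to the methoxy member.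

The setting, unless another is named: electronic energy, ωB97M-V/def2-TZVP//B3LYP-D3(BJ)/def2-SVP, the gas phase, with a barrier measured from the separated molecules. The blind forecast that the trifluoromethyl member would have the lower barrier holds: the barrier in electronic energy above the separated molecules at ωB97M-V/def2-TZVP//B3LYP-D3(BJ)/def2-SVP in the gas phase for the trifluoromethyl member, 12.4 kcal/mol, is lower than that for the methoxy member, 13.6 kcal/mol. On the size of the gap, the blind forecast of 2.0 kcal/mol for the gap by which the trifluoromethyl member would lie below the other, both barriers taken in electronic energy above the separated molecules at ωB97M-V/def2-TZVP//B3LYP-D3(BJ)/def2-SVP in the gas phase, came out 0.8 kcal/mol too large, which counts as a hit. Set as a plain difference, the barrier in electronic energy above the separated molecules at ωB97M-V/def2-TZVP//B3LYP-D3(BJ)/def2-SVP in the gas phase of the methoxy member lies 1.2 kcal/mol above that of the trifluoromethyl member.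

Now each transition state. The bond orders are of Wiberg's kind, in the IAO basis and the charges are IAO charges, at B3LYP-D3(BJ)/def2-SVP. The transition state is early in both members. The group sits on C4, and the bond that closes there is O5-C4. In the calculation, O5-C4 at the transition state of the trifluoromethyl member, 2.31 Å, is shorter than that bond at the transition state of the methoxy member, 2.68 Å. At the other end of the alkyne, the new bond is C7-C3, and here C7-C3 at the transition state of the trifluoromethyl member, 2.23 Å, is longer than that bond at the transition state of the methoxy member, 2.16 Å.

Charges on the atoms of the ring come next. The charge on C4 at the transition state of the trifluoromethyl member, -0.06 e, is more negative than that at the transition state of the methoxy member, 0.19 e, and the charge on O5 at the transition state of the trifluoromethyl member, -0.30 e, is more positive than that at the transition state of the methoxy member, -0.39 e. For the carbons of the other new bond, the charge on C3 at the transition state of the trifluoromethyl member, -0.20 e, is more positive than that at the transition state of the methoxy member, -0.33 e, and the charge on C7 at the transition state of the trifluoromethyl member, 0.04 e, and that at the transition state of the methoxy member, 0.05 e, are about the same.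

At the product end of the step, the reaction energy in electronic energy between the separate, relaxed molecules of the two sides at ωB97M-V/def2-TZVP//B3LYP-D3(BJ)/def2-SVP in the gas phase for the trifluoromethyl member, -86.5 kcal/mol, is higher than that for the methoxy member, -94.4 kcal/mol. The pair also has a second set of barriers: the barrier in electronic energy above the separated molecules at B3LYP-D3(BJ)/def2-SVP in the gas phase for the trifluoromethyl member, 8.5 kcal/mol, and that for the methoxy member, 8.3 kcal/mol, are about the same.

How does the C7-C3 distance at the transition state sit beside the barrier?

In this pair the lower barrier in electronic energy above the separated molecules at ωB97M-V/def2-TZVP//B3LYP-D3(BJ)/def2-SVP in the gas phase goes with the longer C7-C3 distance at the transition state.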